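A: In `C/[N:6]=[C:3](\CC#N)[O:4][c:7]1ccccc1`, O4 carries the phenyl ring through its ring carbon C7, N6 carries a methyl group, and C3 carries O4, N6 and a cyanomethyl group.

B: Which bonds have to change?

A: C7-N6 forms and C7-O4 breaks, while O4-C3 rises to a double bond and C3-N6 drops to a single bond.

B: And the name of the step?

A: The step drawn here, read from left to right, is a Chapman rearrangement.

B: What would someone reckon for the climb from the structures alone?

A: The forecaster pictured N6 attacking C7 through a four-membered arrangement of N6, C3, O4 and C7. It reasoned that negative charge would be pushed into the ring and onto O4. The forecaster argued that the unsubstituted phenyl ring would offer no help with that charge. It concluded that the four-membered arrangement and the unassisted disturbance of the ring would make the step hard.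

B: And the overall energy?

A: The forecaster judged that the amide carbonyl of the product should outweigh the carbon-nitrogen double bond and the aryl ether linkage of the reactant. It expected the step to run downhill.

B: How high does the saddle point lie, then?

A: What follows is electronic energy at ωB97M-V/def2-TZVP on geometries from B3LYP-D3(BJ)/def2-SVP in the gas phase wherever nothing else is named, with each barrier counted from the reactant at its lowest located minimum. The climb comes out as a 43.9 kcal/mol barrier in electronic energy above the reactant at its lowest located minimum at ωB97M-V/def2-TZVP//B3LYP-D3(BJ)/def2-SVP in the gas phase. On that height, the blind forecast of 40.0 kcal/mol for the barrier in electronic energy above the reactant at its lowest located minimum at ωB97M-V/def2-TZVP//B3LYP-D3(BJ)/def2-SVP in the gas phase lies 3.9 kcal/mol under the calculated value.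

B: What lies at the product end of the step?

A: The calculation has a -21.1 kcal/mol reaction energy in electronic energy between the separate, relaxed molecules of the two sides at ωB97M-V/def2-TZVP//B3LYP-D3(BJ)/def2-SVP in the gas phase. The blind forecast of -17.0 kcal/mol for the reaction energy in electronic energy between the separate, relaxed molecules of the two sides at ωB97M-V/def2-TZVP//B3LYP-D3(BJ)/def2-SVP in the gas phase lies 4.1 kcal/mol over the calculated value.

B: From where else can the barrier be counted?

A: The minimum at the reactant end of the path serves as a starting point of its own, with a 43.9 kcal/mol barrier in electronic energy above the minimum at the reactant end of the path at ωB97M-V/def2-TZVP//B3LYP-D3(BJ)/def2-SVP in the gas phase.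

B: And other levels on these geometries?

A: On the geometries optimised at B3LYP-D3(BJ)/def2-SVP, the saddle point's and those of the minima on both sides, the barrier in electronic energy above the reactant at its lowest located minimum in the gas phase comes to 42.5 kcal/mol at B3LYP-D3(BJ)/def2-SVP, 43.7 kcal/mol at ωB97X-D/6-311+G(d,p), 44.1 kcal/mol at ωB97X-D/def2-TZVP and 43.9 kcal/mol at ωB97M-V/def2-TZVP. Taken one at a time, in electronic energy in the gas phase, the change from B3LYP-D3(BJ)/def2-SVP to ωB97X-D/6-311+G(d,p)//B3LYP-D3(BJ)/def2-SVP raises the barrier, counted from the reactant at its lowest located minimum, by 1.3 kcal/mol. Next, in electronic energy in the gas phase, the change from B3LYP-D3(BJ)/def2-SVP to ωB97X-D/def2-TZVP//B3LYP-D3(BJ)/def2-SVP raises the barrier, counted from the reactant at its lowest located minimum, by 1.7 kcal/mol.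

B: What do continuum solvent models do to the barrier?

A: Two models of one solvent come first: going from the gas phase to a conductor-like polarizable continuum model of acetonitrile at B3LYP-D3(BJ)/def2-SVP, in electronic energy, moves the barrier, counted from the reactant at its lowest located minimum, by 0.9 kcal/mol, which counts as about the same, and going from the gas phase to the SMD (solvation model based on density) continuum model of acetonitrile at B3LYP-D3(BJ)/def2-SVP, in electronic energy, lowers the barrier, counted from the reactant at its lowest located minimum, by 1.6 kcal/mol. The other solvent gets the same two treatments: going from the gas phase to a conductor-like polarizable continuum model of toluene at B3LYP-D3(BJ)/def2-SVP, in electronic energy, moves the barrier, counted from the reactant at its lowest located minimum, by 0.5 kcal/mol, which counts as about the same, and going from the gas phase to the SMD (solvation model based on density) continuum model of toluene at B3LYP-D3(BJ)/def2-SVP, in electronic energy, lowers the barrier, counted from the reactant at its lowest located minimum, by 1.2 kcal/mol.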